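Groups first, in `CCC[C:7]#[N+:6][S-:9].C[C:1](C=O)=[CH2:8]>>CCC[C:7]1=[N:6][S:9][CH2:8][C@@:1]1(C)C=O`: C7 carries a propyl chain and is joined to N6, with S9 at the end of the chain of three; C1 carries a methyl group and a formyl group, and C8 is a plain methylene end. The new bonds are C7-C1 and S9-C8. C1-C8 drops to a single bond. C7-N6 is drawn triple on the left and double on the right. The product, `CCCC1=NSC[C@@]1(C)C=O`, has a five-membered ring.

The step drawn here, read from left to right, is a 1,3-dipolar cycloaddition of a nitrile sulfide to an alkene.

From the structures one would expect a fairly easy step. The forecaster reasoned that the formyl group would leave the alkene electron-poor. It reasoned that the high-lying occupied orbital of the nitrile sulfide should overlap well with that alkene. The forecaster argued that only pi bonds would be consumed. It concluded that no bond-breaking penalty should apply. It expected the quaternary centre at C1 to add some cost at the transition state. For the energy of the whole step, the forecaster reasoned that an unstable starting molecule trading weak pi interactions for two strong new bonds should run strongly downhill. It thought the weaker bonds to sulfur would trim that somewhat.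

What follows is electronic energy at ωB97M-V/def2-TZVP on geometries from B3LYP-D3(BJ)/def2-SVP in the gas phase wherever nothing else is named, with each barrier counted from the separated molecules.

How high is the saddle point, then? The calculation finds a 3.7 kcal/mol barrier in electronic energy above the separated molecules at ωB97M-V/def2-TZVP//B3LYP-D3(BJ)/def2-SVP in the gas phase. As for that climb, the blind forecast of 11.0 kcal/mol for the barrier in electronic energy above the separated molecules at ωB97M-V/def2-TZVP//B3LYP-D3(BJ)/def2-SVP in the gas phase came out 7.3 kcal/mol too high.

Now I go through the kinds of energy, one at a time. Zero-point energy comes next, with a 5.0 kcal/mol barrier in electronic energy with zero-point energy above the separated molecules at ωB97M-V/def2-TZVP//B3LYP-D3(BJ)/def2-SVP in the gas phase.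

Note to self: the enthalpy of activation is the enthalpy difference between the transition state and the starting molecules, so electronic energy plus zero-point energy, thermal energy and the pressure-volume term.

Here the enthalpy line reads as a 4.3 kcal/mol barrier in enthalpy above the separated molecules at ωB97M-V/def2-TZVP//B3LYP-D3(BJ)/def2-SVP in the gas phase. Free energy enters with an 18.7 kcal/mol barrier in free energy (harmonic, 1 atm) above the separated molecules at ωB97M-V/def2-TZVP//B3LYP-D3(BJ)/def2-SVP in the gas phase. The low-mode treatment gives an 18.9 kcal/mol barrier in free energy (low modes after Grimme, 1 atm) above the separated molecules at ωB97M-V/def2-TZVP//B3LYP-D3(BJ)/def2-SVP in the gas phase. A change of standard state gives a 16.8 kcal/mol barrier in free energy (harmonic, 1 M) above the separated molecules at ωB97M-V/def2-TZVP//B3LYP-D3(BJ)/def2-SVP in the gas phase. With both changes in place, the entry is a 17.0 kcal/mol barrier in free energy (low modes after Grimme, 1 M) above the separated molecules at ωB97M-V/def2-TZVP//B3LYP-D3(BJ)/def2-SVP in the gas phase.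

Next question: where does the count start? The complex of the two partners is the other zero, and from it the calculation has an 11.6 kcal/mol barrier in electronic energy above the complex of the two partners at ωB97M-V/def2-TZVP//B3LYP-D3(BJ)/def2-SVP in the gas phase. The enthalpy counterpart is a 10.8 kcal/mol barrier in enthalpy above the complex of the two partners at ωB97M-V/def2-TZVP//B3LYP-D3(BJ)/def2-SVP in the gas phase. For free energy with the low-mode treatment, the entry is a 13.3 kcal/mol barrier in free energy (low modes after Grimme, 1 atm) above the complex of the two partners at ωB97M-V/def2-TZVP//B3LYP-D3(BJ)/def2-SVP in the gas phase.

How far apart do the two zeros lie?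

Counted from the complex of the two partners the barrier in electronic energy at B3LYP-D3(BJ)/def2-SVP in the gas phase is 11.1 kcal/mol higher than counted from the separated molecules. The depth of the complex is no sharp number here: in a double-zeta basis close partners borrow each other's basis functions, and that lowers both the complex and the transition state by a few kcal/mol against the separated molecules.

Last question: where does the step lead?

The step has a reaction energy in electronic energy between the separate, relaxed molecules of the two sides at ωB97M-V/def2-TZVP//B3LYP-D3(BJ)/def2-SVP in the gas phase that comes to -44.6 kcal/mol. The blind forecast of -42.0 kcal/mol for the reaction energy in electronic energy between the separate, relaxed molecules of the two sides at ωB97M-V/def2-TZVP//B3LYP-D3(BJ)/def2-SVP in the gas phase came out 2.6 kcal/mol too high. The path has a reaction energy in electronic energy between the minima at the two ends of the path at ωB97M-V/def2-TZVP//B3LYP-D3(BJ)/def2-SVP in the gas phase that comes to -36.3 kcal/mol. The same path has a reaction energy in electronic energy between the minima at the two ends of the path at B3LYP-D3(BJ)/def2-SVP in the gas phase that comes to -25.6 kcal/mol.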